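In `CC(=O)[N-:9][N+:1](C)=[CH2:4].C[C:7]#[C:6]Br>>CC(=O)[N:9]1[N:1](C)[CH2:4][C:7](C)=[C:6]1Br`, the bonds that have to be made are C4-C7 and N9-C6, and the two bonds that give up order are C4-N1 and C7-C6. As drawn, from left to right, this step is a 1,3-dipolar cycloaddition of an azomethine imine to an alkyne. The azomethine imine has a chain of three atoms, N9, N1 and C4. N9 carries the formal negative charge and an acetyl group, whose carbonyl carbon is bonded directly to it. N1, in the middle, carries the formal positive charge and a methyl group, and a single bond joins it to N9. C4 is a methylene end, with two hydrogens and a double bond to N1. The other molecule is an alkyne with two different ends: C7 bears a methyl group, and C6 bears a bromine atom. Neither alkyne carbon bears hydrogen. The labels pair the ends of the two molecules: the methylene end C4 meets the methyl-bearing carbon C7, and the negatively charged nitrogen N9 meets the bromine-bearing carbon C6. C4-N1 drops to a single bond, and the triple bond C7-C6 drops to a double bond. Both formal charges are gone in the product, a neutral five-membered ring of N9, N1, C4, C7 and C6 with its two nitrogens side by side. N9 now bears the acetyl group, N1 and C6; C6 bears bromine, N9 and C7; C7 bears its methyl group, C6 and C4; and C4 is a ring methylene between N1 and C7. Gas phase, electronic energies, barriers from the separated molecules; the geometries come from B3LYP-D3(BJ)/def2-SVP. The barrier of this step: 8.6 kcal/mol at B3LYP-D3(BJ)/def2-SVP; 13.0 kcal/mol at ωB97M-V/def2-TZVP; the move, +4.4 kcal/mol. That move has a median of +4.9 kcal/mol in its class (53 steps computed alike) and runs from +4.2 kcal/mol to +6.0 kcal/mol in eight of ten: this step lies inside that span. What to allow for on a next step of this class computed alike: 1.1 kcal/mol around the barrier at B3LYP-D3(BJ)/def2-SVP with the class's median added, as in eight of ten or more of these steps. This step's own sum, 13.5 kcal/mol, misses its barrier at ωB97M-V/def2-TZVP by 0.5 kcal/mol: within the allowance; without the median added the miss is 4.4 kcal/mol; this step is itself among the 53 steps counted.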